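`[CH2:9]=[CH2:5].[H]/N=[C:2](/N)[C:6](=O)CC`

Notes to self, ethene insertion step. The ring where everything happens: at the saddle point the reacting atoms C5, C9, C2 and C6 form a ring of four atoms. Reading it off the drawn structures: the starting pair is ethene, `[CH2:9]=[CH2:5]`, and `[H]/N=[C:2](/N)[C:6](=O)CC`. In the second molecule C2 is the carbon that carries the imine nitrogen and the amino group, and C6 is the carbonyl carbon of the ethyl ketone; the two are directly joined. The product is `[H]/N=[C:2](/N)[CH2:9][CH2:5][C:6](=O)CC`, where the two methylene carbons sit between C2 and C6.

Bond bookkeeping from the drawings. C5-C6 forms. C9-C2 forms. C6-C2 breaks. C5-C9 drops to a single bond. So two bonds form and one breaks, and ethene ends up as the two-carbon link between the amidine carbon and the ketone carbon.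

The saddle point and the minima on both sides of it were optimised at B3LYP-D3(BJ)/def2-SVP in the gas phase; every other level below is a single point on those structures.

Questions I want answered for later. How high is the barrier of this step at the level of the optimisation? What does each other level do to that number, which way and by how much?

Convention before any energy: what follows is electronic energy at B3LYP-D3(BJ)/def2-SVP in the gas phase wherever nothing else is named, with each barrier counted from the separated molecules.

Shifts come next, with the level that keeps the basis set of the optimisation at the start of the list and the two levels with the other basis set after it. For that level, going from B3LYP-D3(BJ)/def2-SVP to B3LYP/def2-SVP//B3LYP-D3(BJ)/def2-SVP, in electronic energy in the gas phase, raises the barrier, counted from the separated molecules, by 6.8 kcal/mol. Next in the list, going from B3LYP-D3(BJ)/def2-SVP to M06-2X/def2-TZVP//B3LYP-D3(BJ)/def2-SVP, in electronic energy in the gas phase, raises the barrier, counted from the separated molecules, by 2.4 kcal/mol. For the remaining level, going from B3LYP-D3(BJ)/def2-SVP to ωB97M-V/def2-TZVP//B3LYP-D3(BJ)/def2-SVP, in electronic energy in the gas phase, raises the barrier, counted from the separated molecules, by 3.6 kcal/mol.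

Now the barriers themselves, for this one saddle point only: the barrier in electronic energy above the separated molecules in the gas phase, always with the saddle point and the minima on both sides as optimised at B3LYP-D3(BJ)/def2-SVP, comes to 59.0 kcal/mol at B3LYP-D3(BJ)/def2-SVP, 65.8 kcal/mol at B3LYP/def2-SVP, 61.4 kcal/mol at M06-2X/def2-TZVP and 62.5 kcal/mol at ωB97M-V/def2-TZVP.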